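Bonds to make and break in `CC(C)(C)[B@H-:4](C)[N+:6](C)=[CH2:7]>>CC(C)(C)[B:4](C)[N:6](C)[CH3:7]`: H4-C7 forms, B4-H4 breaks. The step drawn here, read from left to right, is a hydride shift from boron to carbon in the Lewis adduct of a borane and an imine. The step starts from the Lewis adduct of the borane and the imine, and the B-N bond stays; the saddle point and the path are computed here for that adduct alone, in the gas phase. The reactant is a single molecule with two formal charges: minus on B4, plus on N6. B4 carries four substituents: a tert-butyl group, a methyl group, H4 and N6. N6 carries three: a methyl group, B4 and C7, with the bond to C7 drawn double. C7 is a methylene end, with two hydrogens besides its link to N6. The product is neutral, with no formal charge on any atom. B4 now has three substituents: the tert-butyl group, the methyl group and N6. C7-N6 drops to a single bond. C7, holding H4 as its third hydrogen, is a methyl group, and N6 bears two methyl groups. As its zero a barrier has the reactant at its lowest located minimum; the level is B3LYP-D3(BJ)/def2-SVP throughout, and the kind of energy is electronic; no structure was relaxed in a solvent model: each such model acts on the gas-phase geometries as they are. For this step the calculation gives a barrier of 27.4 kcal/mol in the gas phase and of 28.9 kcal/mol in a conductor-like polarizable continuum model of toluene: the change of medium shifts the barrier by +1.5 kcal/mol. In the class as counted, 108 steps, the median of the shifts is +1.4 kcal/mol, and +1.0 kcal/mol to +1.8 kcal/mol is the span of eight in ten; this step, itself counted, lies within that span. Turning to a further step of this class, the class's rule gives that step's barrier in the conductor-like model of toluene as the one in the gas phase plus 1.4 kcal/mol, in most cases within 0.4 kcal/mol, the span's greatest distance from the median; what the margin covers is the shift's spread among the counted steps, not a model's error. Taking this step as the case, 27.4 kcal/mol plus 1.4 kcal/mol is 28.8 kcal/mol; computed in the conductor-like model of toluene, the barrier is 28.9 kcal/mol, a distance of 0.1 kcal/mol, inside the margin; had nothing been added, 1.5 kcal/mol would lie between the two.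

How often such an estimate holds was counted on some computed cases of the class; for further cases it may hold less often.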